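Which bonds have to be made and broken, atom by atom, in `C[C:6](=[O:4])[O:8][C@@H:3](c1cccc(C#N)c1)[CH3:7]>>C[C:6]([OH:4])=[O:8].N#Cc1cccc([CH:3]=[CH2:7])c1`?

As drawn, from left to right, this step is an ester pyrolysis (syn elimination of an acid from a carboxylic or carbonic ester).

Two bonds break and one forms. H7-C7 breaks, C3-O8 breaks, and H7-O4 forms. Three further bonds change their order: C7-C3 rises to a double bond, O8-C6 rises to a double bond, and C6-O4 drops to a single bond.

What is the reactant? `C[C:6](=[O:4])[O:8][C@H:3]([CH3:7])c1cccc(C#N)c1` is an ester of acetic acid. Its carbonyl carbon C6 bears a methyl group, the double-bonded O4 and the ester oxygen O8. O8 has two single bonds, one to C6 and one to C3.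

What sits at the two reacting carbons? C3 is a stereocentre and bears one hydrogen, O8, the methyl carbon C7 and a benzene ring. That ring carries a cyano group meta to C3. C7 bears three hydrogens, and H7 is one of them. The methyl group on C6, the benzene ring and the cyano group hold none of the bonds that change.

Which atoms make up the ring of the saddle point? H7, O4, C6, O8, C3 and C7 are the reacting atoms, and at the saddle point they form a ring of six atoms.

What comes out? The ester gives two molecules. In the acid `C[C:6](=[O:8])[OH:4]`, the former H7 now sits on O4 and O8 is the carbonyl oxygen. In `[CH2:7]=[CH:3]c1cccc(C#N)c1`, the new double bond makes a vinyl group on the ring, and C3 is a stereocentre no longer.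

Electronic energies in the gas phase, barriers from the reactant at its lowest located minimum; both levels on geometries from B3LYP-D3(BJ)/def2-SVP. This step's barrier reads 44.6 kcal/mol at B3LYP-D3(BJ)/def2-SVP and 50.8 kcal/mol at ωB97M-V/def2-TZVP, a move by +6.2 kcal/mol. Eight of ten of the 95 steps of its class computed alike show a move between +3.4 kcal/mol and +6.2 kcal/mol, with a median of +4.6 kcal/mol: this step lies at the upper edge of that span. The barrier at B3LYP-D3(BJ)/def2-SVP with the class's median added came within 1.6 kcal/mol of the barrier at ωB97M-V/def2-TZVP in eight of ten or more of these steps: allow for as much on a next step of the class. On this step itself 44.6 kcal/mol with the median added gives 49.2 kcal/mol, 1.6 kcal/mol from the 50.8 kcal/mol at ωB97M-V/def2-TZVP: within that allowance; with nothing added the two barriers lie 6.2 kcal/mol apart; this step is one of the 95 steps counted.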